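How close can someone get to this transition state from the structures alone?

Let us start with what the forecaster could see: the drawn structures, the bonds that change, the level and the medium. What it could not see was any number of the calculation. The reaction it was shown is `CC(C)C[CH-:2][S@+:4](C)[CH:5](C)[CH3:8]>>CC(C)C[CH2:2][S:4]C.C[CH:5]=[CH2:8]`.

The step drawn here, read from left to right, is an alpha',beta elimination of a free sulfonium ylide over five centres, the ylide carbon taking the beta hydrogen, giving an alkene and a sulfide.

Read the drawing atom by atom. C2 bears the formal negative charge and is bonded to S4, which bears the formal positive charge. S4 also carries a methyl group and C5. C5 carries a methyl group and C8, and H8 sits on C8. In the same step H8-C2 forms, H8-C8 breaks, C5-S4 breaks, and C8-C5 rises to a double bond.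

The forecaster reasoned that C2 was a simple primary carbanionic centre with no stabilising group and so a strong base. The forecaster thought that the positive sulfur would strongly activate the carbon-sulfur bond for cleavage. The step should therefore need only modest activation. The forecaster judged the cyclic arrangement a little cramped for linear transfer of the hydrogen, and that should cost some energy. The forecaster expected these considerations to fix the barrier. The forecaster pictured the carbon-sulfur bond stretched past its normal length but not yet broken and the new bond to C2 partly formed. The forecaster expected the transition state to be central.

Now to the calculation. The path runs in one stage, through a saddle point with a single imaginary frequency of 459i cm-1. Of the stretching of the three forming and breaking bonds in the imaginary mode, H8-C2 makes up 73%.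

Follow the hydrogen first. On the carbon that gives it up, the path starts from H8-C8 at 1.10 Å at the reactant end of the path, and the saddle point has H8-C8 at 1.22 Å at the transition state. On the carbon that receives it, the path ends with H8-C2 at 1.10 Å at the product end of the path. The optimised saddle point has H8-C2 at 1.70 Å at the transition state. The forecast of 1.45 Å for H8-C2 came out 0.25 Å too short.

Turning to the sulfur, the path starts from C5-S4 at 1.93 Å at the reactant end of the path, and the saddle point has C5-S4 at 2.38 Å at the transition state. The forecast of 2.35 Å for C5-S4 came out 0.03 Å too short, which counts as a hit.

Lengths are one measure; a word on the other measures comes next: charges are IAO charges and bond orders are Wiberg bond orders in the IAO basis, at B3LYP-D3(BJ)/def2-SVP. The formally positive centre has a charge of 0.71 e on S4 at the reactant end of the path, and then a charge of 0.43 e on S4 at the transition state. The formally negative centre has a charge of -0.63 e on C2 at the reactant end of the path, and then a charge of -0.46 e on C2 at the transition state.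

How far has each bond come at the saddle point? The structure there carries an H8-C2 bond order of 0.26, an H8-C8 bond order of 0.69 and a C5-S4 bond order of 0.39. In the carbon frame, the same point has a C8-C5 bond order of 1.25. H8-C2 has made 27% of its change in bond order, and H8-C8 has made 28% of its change in bond order. Along the path H8-C8 and H8-C2 change together. C5-S4 has made 48% of its change in bond order at the transition state. The three forming and breaking bonds have made 34% of their change in bond order on average. The blind forecast that the transition state would be central does not hold: the transition state is early.

Energy is the remaining question. What follows is free energy (low modes after Grimme, 1 atm) at ωB97M-V/def2-TZVP on geometries from B3LYP-D3(BJ)/def2-SVP in the gas phase, with each barrier counted from the reactant at its lowest located minimum, wherever nothing else is named. Between the two sides of the step stands a reaction energy of -42.1 kcal/mol at ωB97M-V/def2-TZVP//B3LYP-D3(BJ)/def2-SVP in the gas phase, in free energy (low modes after Grimme, 1 atm), between the separate, relaxed molecules of the two sides. For the climb itself, the calculation gives a 17.4 kcal/mol barrier at ωB97M-V/def2-TZVP//B3LYP-D3(BJ)/def2-SVP in the gas phase, in free energy (low modes after Grimme, 1 atm), above the reactant at its lowest located minimum. The blind forecast of 21.0 kcal/mol for the barrier in free energy (low modes after Grimme, 1 atm) above the reactant at its lowest located minimum at ωB97M-V/def2-TZVP//B3LYP-D3(BJ)/def2-SVP in the gas phase came out 3.6 kcal/mol too high.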